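`CN1[CH2:1][C:3](OC(F)(F)F)=[C:9](C)[CH2:8]1>>Cn1[cH:1][c:3](OC(F)(F)F)[c:9](C)[cH:8]1.[H][H]`

`CN1[CH2:1][C:3](c2ccc([N+](=O)[O-])cc2)=[C:9](C)[CH2:8]1>>Cn1[cH:1][c:3](-c2ccc([N+](=O)[O-])cc2)[c:9](C)[cH:8]1.[H][H]`

The two reactions drawn here belong to one class: read from left to right, each is a loss of dihydrogen from a five-membered ring (a 1,4-elimination across the ring).

The trifluoromethoxy member and the 4-nitrophenyl member share one ring skeleton: a nitrogen atom bearing a methyl group is joined to the two ring methylene carbons C1 and C8, C1 is bonded to C3, C8 is bonded to C9, and a carbon-carbon double bond links C3 and C9. C9 carries a methyl group in both reactants. Each methylene carbon holds two hydrogens, and one from each reacts: H1 on C1 and H8 on C8. In both reactions H1-H8 forms, while H1-C1 and C8-H8 break. C1-C3 and C9-C8 gain double-bond character, and C3-C9 drops to a single bond. The one group that differs stands on C3. In the trifluoromethoxy member, C3 bears an oxygen atom, and that oxygen carries a carbon with three fluorines. In the 4-nitrophenyl member, C3 is bonded directly to a carbon of a benzene ring, and the nitro group occupies the para position of that ring. As drawn, C3 has no bond that forms or breaks; it is the direct neighbour of C1, which gives up H1, and stands two bonds from C8, which gives up H8. The products of each reaction are dihydrogen and a pyrrole that keeps the methyl group on nitrogen, the methyl group on C9 and the varied group on C3, with one hydrogen each on C1 and C8.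

Both kinds of energy are computed on one set of geometries, optimised at B3LYP-D3(BJ)/def2-SVP, with the harmonic frequencies from there; at 1.0 kcal/mol or less a gap counts as too close to call; the two barriers have the same kind of zero: the reactant at its lowest located minimum; the barriers are given at B3LYP-D3(BJ)/def2-SVP, in the gas phase, all of them; 298.15 K and 1 atm, ideal gas, are the conditions of the free energies. The trifluoromethoxy member's barrier stands at 47.6 kcal/mol and the 4-nitrophenyl member's at 45.3 kcal/mol in electronic energy; the gap is 2.3 kcal/mol, and the lower barrier is the 4-nitrophenyl member's. In free energy the calculation gives 42.7 kcal/mol for the trifluoromethoxy member and 41.2 kcal/mol for the 4-nitrophenyl member, a gap of 1.5 kcal/mol with the 4-nitrophenyl member as the lower. Between electronic energy and free energy the two barriers move by -4.9 kcal/mol (the trifluoromethoxy member) and -4.1 kcal/mol (the 4-nitrophenyl member); taken as the 4-nitrophenyl member's barrier less the trifluoromethoxy member's, the gap is -2.3 kcal/mol in electronic energy and -1.5 kcal/mol in free energy, a move of 0.8 kcal/mol. Across 245 counted pairs of 213 reactions in this class, a gap moves by 0.3 kcal/mol in the median where a barrier moves by 4.0 kcal/mol (sizes alone), and by 0.6 kcal/mol or less in eight pairs of ten; where the gap is called in electronic energy, in 72 pairs, the order holds in free energy in 52, turns in none and is too close to call in 20; this pair is one of those counted. When a further pair of the class is taken up, the gap in electronic energy carries over to free energy as it is, within 0.6 kcal/mol in eight cases of ten; a single barrier is another matter: its median move, 4.0 kcal/mol, is at least twice the gap's, 0.3 kcal/mol; none of these numbers says how accurate the harmonic treatment is. Here the gap moves by 0.8 kcal/mol, which is beyond the allowance of 0.6 kcal/mol; the 4-nitrophenyl member has the lower barrier in electronic energy and in free energy alike: the order holds.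

How often such an estimate holds was counted on some computed cases of the class; for further cases it may hold less often.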